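Start with what hangs on the atoms that matter in `Cl[C:6]#[N+:3][O-:1].COC(=O)c1cccc(/[CH:5]=[N:2]/C)c1>>COC(=O)c1cccc([C@H:5]2[O:1][N:3]=[C:6](Cl)[N:2]2C)c1`. In the first molecule, C6 carries a chlorine and is triple-bonded to N3, and N3 carries O1; the drawing puts a formal plus on N3 and a formal minus on O1. In the second molecule, C5 carries one hydrogen and a benzene ring, N2 carries a methyl group, and C5 and N2 share a double bond. That benzene ring also holds a methyl ester, with one ring carbon between the ester's point of attachment and that of C5. As drawn, from left to right, this step is a 1,3-dipolar cycloaddition of a nitrile oxide to an imine. The product, `COC(=O)c1cccc([C@H:5]2[O:1][N:3]=[C:6](Cl)[N:2]2C)c1`, is a single neutral molecule that holds every atom of both partners. Two bonds form: C6-N2 joins the imine nitrogen to the carbon bearing chlorine, and O1-C5 joins the oxygen to the imine carbon. These new bonds close a five-membered ring of O1, N3, C6, N2 and C5. As drawn, no bond breaks outright, and no atom leaves. N2-C5 drops to a single bond, and the triple bond C6-N3 becomes the one double bond of the new ring. In the product, C6 has three neighbours: the chlorine, N3 and N2. N2 has the methyl group, C5 and C6 as its neighbours. C5 now bears four different groups, the hydrogen, the benzene ring, O1 and N2, and it is drawn as a stereocentre of one defined hand.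

All energies are electronic energies in the gas phase; one set of geometries, optimised at B3LYP-D3(BJ)/def2-SVP, serves both levels; by reaction energy is meant the difference between the separate, relaxed molecules of the two sides. The reaction energy of this step is -46.4 kcal/mol at B3LYP-D3(BJ)/def2-SVP, -42.1 kcal/mol at B3LYP-D3(BJ)/def2-TZVP; the shift is +4.3 kcal/mol. Among the 77 steps counted for this class, the median shift is +5.4 kcal/mol, with eight of ten between +4.2 kcal/mol and +6.8 kcal/mol; this step is among those counted and lies inside that span. As to a further step of the class, add 5.4 kcal/mol to its reaction energy at B3LYP-D3(BJ)/def2-SVP to estimate the one at B3LYP-D3(BJ)/def2-TZVP, give or take 1.4 kcal/mol, as far as that span reaches from the median; it is the shift's spread that the margin measures: how near either level comes to the true value is another matter. For this step the rule yields -46.4 kcal/mol plus 5.4 kcal/mol, that is -41.0 kcal/mol, where B3LYP-D3(BJ)/def2-TZVP gives -42.1 kcal/mol; the two values lie 1.1 kcal/mol apart, inside the margin; taken over unchanged, the value at B3LYP-D3(BJ)/def2-SVP would lie 4.3 kcal/mol from the one at B3LYP-D3(BJ)/def2-TZVP. On the same geometries the more reliable ωB97M-V/def2-TZVP gives this step a reaction energy of -53.4 kcal/mol.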